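Let us start with what the forecaster has on the board: the structures, the bonds that change, the level and the medium. The numbers of the calculation stay hidden from it. The reaction as drawn is `C[C:8](C)=[C:9](N)O.C[CH2:5][O:1]N>>C[C:8](C)([C@:9](N)(O)[O:1]N)[CH2:5]C`. Partner A is `C[CH2:5][O:1]N`, which bears O1 and C5, and partner B is `C[C:8](C)=[C:9](N)O`, which bears C8 and C9.

Reading the labels, we see C5-O1 break while C5-C8 and O1-C9 form, and C9-C8 drops to a single bond. C9 carries the amino and hydroxyl groups, and C8 carries two methyl groups. The reacting atoms C5, O1, C9 and C8 form a ring of four atoms at the transition state.

The forecaster reasoned that a single bond adding across a pi bond through this four-membered array would be geometrically and electronically unfavourable. It expected the ethyl group to migrate to a roughly trigonal carbon with poor overlap, and it expected a barrier above anything seen for ordinary pericyclic steps. The forecaster reasoned that a carbon-oxygen bond and a pi bond would be traded for a carbon-carbon bond and a new carbon-oxygen bond, so the transition state should sit near the middle of the path. The forecaster expected C5-C8 to be longer than O1-C9 at that point, and it expected both to be still clearly stretched.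

Now we turn to the calculation. The path has a single stage, and the saddle point carries a single imaginary frequency of 589i cm-1. Let us watch the atoms in that motion: of the stretching of the three forming and breaking bonds in the imaginary mode, C5-C8 makes up 55%.

Take the carbon-carbon contact: the path ends with a C5-C8 distance of 1.55 Å at the product end of the path, and the geometry in question has a C5-C8 distance of 2.41 Å at the transition state. The forecast of 2.15 Å for C5-C8 was 0.26 Å too short. For the new carbon-oxygen contact, the path ends with an O1-C9 distance of 1.42 Å at the product end of the path, and the geometry in question has an O1-C9 distance of 1.95 Å at the transition state. The forecast of 1.95 Å for O1-C9 was exactly right, which counts as a hit. Partner A's carbon-oxygen bond starts from a C5-O1 distance of 1.42 Å at the reactant end of the path and reaches a C5-O1 distance of 2.07 Å at the transition state. C5-O1 at the transition state, 2.07 Å, is longer than O1-C9, 1.95 Å.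

For the question of position we change rulers: the charges are IAO charges and the bond orders are of Wiberg's kind, in the IAO basis, at B3LYP-D3(BJ)/def2-SVP. The bond order of C5-C8 at the transition state, 0.37, and that of O1-C9, 0.34, are about the same. Partner A's leaving bond shows a bond order of 0.39 for C5-O1 at the transition state, alongside a bond order of 1.29 for C9-C8. C5-C8 has covered 38% of the way to its product bond order, and O1-C9 has covered 37% of the way to its product bond order. C5-O1 has covered 59% of the way to its product bond order. On average the three forming and breaking bonds stand at 45% of their change in bond order, and the calculation adds a synchronicity of 0.84 at the transition state. The blind forecast that the transition state would be central holds: the saddle point is central.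

From here on we need energies. What follows is electronic energy at ωB97M-V/def2-TZVP on geometries from B3LYP-D3(BJ)/def2-SVP in the gas phase wherever nothing else is named, with each barrier counted from the separated molecules.

What do the frontier orbitals offer? Partner B brings the HOMO of partner B at -5.2 eV at B3LYP-D3(BJ)/def2-SVP and the LUMO of partner B at 1.2 eV at B3LYP-D3(BJ)/def2-SVP. Partner A brings the HOMO of partner A at -6.8 eV at B3LYP-D3(BJ)/def2-SVP and the LUMO of partner A at 1.5 eV at B3LYP-D3(BJ)/def2-SVP. The gap from the HOMO of partner A to the LUMO of partner B at B3LYP-D3(BJ)/def2-SVP, 8.0 eV, is larger than the gap from the HOMO of partner B to the LUMO of partner A at B3LYP-D3(BJ)/def2-SVP, 6.7 eV. And the charge between the two? Partner B has given up 0.11 e of charge at the transition state, and partner A has taken up 0.11 e of charge at the transition state.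

Next we price the bending of each partner. The electronic distortion energy of partner A at B3LYP-D3(BJ)/def2-SVP in the gas phase, 65.4 kcal/mol, is larger than that of partner B, 11.6 kcal/mol. Beside those two entries on the board we write an electronic interaction energy of -11.5 kcal/mol between the two distorted partners at the transition state at B3LYP-D3(BJ)/def2-SVP in the gas phase.

How high, then, is the saddle point? On the geometries optimised at B3LYP-D3(BJ)/def2-SVP, the saddle point's and those of the minima on both sides, the barrier in electronic energy above the separated molecules in the gas phase comes to 65.4 kcal/mol at B3LYP-D3(BJ)/def2-SVP, 78.3 kcal/mol at M06-2X/def2-TZVP and 75.3 kcal/mol at ωB97M-V/def2-TZVP. The blind forecast of 58.0 kcal/mol for the barrier in electronic energy above the separated molecules at ωB97M-V/def2-TZVP//B3LYP-D3(BJ)/def2-SVP in the gas phase was 17.3 kcal/mol too low.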